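How high is the barrier in this one step? I begin with the drawing: `CC(C)(C)[CH2:8][C:3][N:4](C)C>>CC(C)(C)/[CH:8]=[CH:3]/[N:4](C)C`. The step drawn here, read from left to right, is a 1,2-shift of hydrogen in a singlet carbene.

I read the left side atom by atom. C3 has two neighbours, C8 and N4. N4 carries two methyl groups. C8 carries a tert-butyl group, H8 and a second hydrogen. On the right side, the former H8 sits on C3. So H8-C3 forms and H8-C8 breaks. C8-C3 rises to a double bond. The tert-butyl group stays on C8, and the dimethylamino group stays on C3. N4-C3 is drawn single on both sides. That is my inventory, and I move on.

Now the open questions. How long are the two bonds to H8 at the saddle point? Has one of them come further than the other? What happens to the charge on H8 as it crosses?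

I take the geometry now. The optimised saddle point has a single imaginary frequency of 1435i cm-1. Its structure shows 1.29 Å for H8-C3 and 1.37 Å for H8-C8 at the transition state. The ends of the path show H8-C8 at 1.11 Å at the reactant end of the path and H8-C3 at 1.09 Å at the product end of the path.

Those are two different bonds, so I need a common measure of progress. By bond order is meant the Wiberg bond order in the IAO basis, by charge the IAO charge, at B3LYP-D3(BJ)/def2-SVP. Then H8-C3 stands at 52% of its change in bond order at the transition state, and H8-C8 stands at 56% of its change in bond order. H8-C8 and H8-C3 are about equally far along at the transition state. I note a synchronicity of 0.97 at the transition state. Where does this put the saddle point between the two ends? The transition state is central, and along the path the bonds change in one stage.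

What of C8-C3 and N4-C3? I read C8-C3 with a bond order of 1.43 at the transition state and N4-C3 with a bond order of 1.30.

Next comes the charge. I compare the travelling atom at both points: a charge of 0.11 e on H8 at the reactant end of the path and a charge of 0.20 e on H8 at the transition state. On the departure side I read a charge of -0.25 e on C8 at the reactant end of the path and a charge of -0.17 e on C8 at the transition state. On the arrival side I read a charge of -0.20 e on C3 at the reactant end of the path and a charge of -0.24 e on C3 at the transition state.

Only now do I return to my opening question. For the energies, the level is ωB97X-D/def2-TZVP//B3LYP-D3(BJ)/def2-SVP in the gas phase and the energies are given in electronic energy, unless something else is named; a barrier is counted from the reactant at its lowest located minimum. In the calculation, on the geometries optimised at B3LYP-D3(BJ)/def2-SVP, the saddle point's and those of the minima on both sides, the barrier in electronic energy above the reactant at its lowest located minimum in the gas phase comes to 29.9 kcal/mol at B3LYP-D3(BJ)/def2-SVP, 32.7 kcal/mol at B3LYP-D3(BJ)/6-31G(d), 31.6 kcal/mol at B3LYP-D3(BJ)/def2-TZVP, 31.8 kcal/mol at M06-2X/6-311+G(d,p) and 31.6 kcal/mol at ωB97X-D/def2-TZVP.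

One question remains: where does the step end? The calculation closes it with a reaction energy in electronic energy between the separate, relaxed molecules of the two sides at ωB97X-D/def2-TZVP//B3LYP-D3(BJ)/def2-SVP in the gas phase that comes to -30.9 kcal/mol.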